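The starting molecule `C[N:8]1N[C:6](=O)[CH2:2][C:3]1=[O:4]` is a five-membered ring. N8 carries a methyl group and is bonded to the second ring nitrogen, which bears a hydrogen. On its other side N8 is bonded to the carbonyl carbon C3, whose oxygen is O4. C3 is joined to the methylene carbon C2, and C2 to a second carbonyl carbon, C6, which in turn is held by the nitrogen with the hydrogen. So both nitrogens are acylated, and the methylene group sits between two carbonyl groups.

What has to happen to reach `[O:4]=[C:3]=[CH2:2]` and `C[N:8]1N[C:6]1=O`? The fragment made of C2, C3 and O4 leaves the ring. For that, C2-C6 breaks and N8-C3 breaks. What remains is closed again: N8-C6 forms, and the two nitrogens and C6 make up a three-membered ring that keeps its carbonyl oxygen and its methyl group. In the departing fragment C2-C3 rises to a double bond, next to the carbonyl group that C3 already has.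

Which atoms are tied up in the saddle point? N8, C6, C2 and C3 form a four-membered ring of reacting atoms there, and C3-O4 lies outside that ring. The saddle point and the minima on both sides of it were optimised at B3LYP-D3(BJ)/def2-SVP; the other levels are single points on those structures.

How is the height of this step counted? The convention is the following: barriers are counted from the minimum at the reactant end of the path; unless something else is named they are given in electronic energy, in the gas phase, at B3LYP-D3(BJ)/def2-SVP.

How much does the barrier depend on the level that evaluates these structures? Take the sister level without the dispersion term to begin with: going from B3LYP-D3(BJ)/def2-SVP to B3LYP/def2-SVP//B3LYP-D3(BJ)/def2-SVP, in electronic energy in the gas phase, moves the barrier, counted from the minimum at the reactant end of the path, by 0.9 kcal/mol, which counts as about the same.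

What does another level with the triple-zeta basis set do? Here going from B3LYP-D3(BJ)/def2-SVP to M06-2X/def2-TZVP//B3LYP-D3(BJ)/def2-SVP, in electronic energy in the gas phase, moves the barrier, counted from the minimum at the reactant end of the path, by 0.8 kcal/mol, which counts as about the same.

And the last level? In that case going from B3LYP-D3(BJ)/def2-SVP to ωB97M-V/def2-TZVP//B3LYP-D3(BJ)/def2-SVP, in electronic energy in the gas phase, moves the barrier, counted from the minimum at the reactant end of the path, by 0.7 kcal/mol, which counts as about the same.

How high, then, is the barrier itself in each case? In the same order of levels, keeping the structures of the saddle point and of the minima on both sides as B3LYP-D3(BJ)/def2-SVP gave them, the barrier in electronic energy above the minimum at the reactant end of the path in the gas phase is 93.5 kcal/mol at B3LYP-D3(BJ)/def2-SVP, 94.5 kcal/mol at B3LYP/def2-SVP, 92.8 kcal/mol at M06-2X/def2-TZVP and 94.2 kcal/mol at ωB97M-V/def2-TZVP.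

Where does the product pair lie relative to the five-membered ring? At the geometry's own level the calculation finds a reaction energy in electronic energy between the minima at the two ends of the path at B3LYP-D3(BJ)/def2-SVP in the gas phase that comes to 71.7 kcal/mol. Leaving out the dispersion term yields a reaction energy in electronic energy between the minima at the two ends of the path at B3LYP/def2-SVP//B3LYP-D3(BJ)/def2-SVP in the gas phase that comes to 70.2 kcal/mol. Next comes a reaction energy in electronic energy between the minima at the two ends of the path at M06-2X/def2-TZVP//B3LYP-D3(BJ)/def2-SVP in the gas phase that comes to 66.0 kcal/mol. The series closes with a reaction energy in electronic energy between the minima at the two ends of the path at ωB97M-V/def2-TZVP//B3LYP-D3(BJ)/def2-SVP in the gas phase that comes to 67.8 kcal/mol.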